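`[H]/N=N\[C:8](=O)[CH2:5][C:9](=O)[OH:3]`

Bonds to break, C5-C8 and C9-O3, and one to make, C8-O3, all in `[H]/N=N\[C:8](=O)[CH2:5][C:9](=O)[OH:3]>>O=[C:9]=[CH2:5].[H]/N=N\[C:8](=O)[OH:3]`. Sorted by what happens to the bonds, this step stands with steps that start from one molecule, from two public data sets, recomputed alike, in which likewise a carbon-oxygen bond forms, a carbon-carbon bond breaks, a carbon-oxygen bond breaks and a carbon-carbon single bond becomes a double bond. Membership goes by the changing bonds and by which of them share an atom, not by what else the molecule bears; the largest member has 10 non-hydrogen atoms. The reactant is an open chain of three carbons. C9 at one end is a carboxylic acid carbon, with a carbonyl oxygen and the hydroxyl oxygen O3. C8 at the other end carries a carbonyl oxygen and a nitrogen of the diazenyl group, a nitrogen-nitrogen double bond with one hydrogen on its outer nitrogen. C5 between them is a methylene with two hydrogens. O3 takes its hydrogen across from C9 to C8: C8-O3 forms, C5-C8 breaks, C9-O3 breaks, and C5-C9 rises to a double bond. At the saddle point the reacting atoms C5, C8, O3 and C9 form a ring of four atoms. One product is ketene, with C5 as its methylene end and C9 now bearing C5 and the carbonyl oxygen, doubly bonded to each. The other is a carboxylic acid: C8 now bears O3 with its hydrogen, the carbonyl oxygen and the diazenyl nitrogen. Electronic energies in the gas phase, barriers from the minimum at the reactant end of the path; both levels on geometries from B3LYP-D3(BJ)/def2-SVP. -1.0 kcal/mol: by so much this step's barrier moves from B3LYP-D3(BJ)/def2-SVP, 59.0 kcal/mol, to ωB97M-V/def2-TZVP, 58.0 kcal/mol. For that change the class's median is +3.6 kcal/mol over 343 steps computed alike; eight of ten lie between +0.9 kcal/mol and +6.6 kcal/mol; this step lies under the lower end of that span. The barrier at ωB97M-V/def2-TZVP of a next step computed alike is estimated by its barrier at B3LYP-D3(BJ)/def2-SVP with the class's median added, give or take 3.0 kcal/mol: in the class itself that held for eight of ten or more of the steps. Two distances for this step: 1.0 kcal/mol between its barriers at B3LYP-D3(BJ)/def2-SVP and at ωB97M-V/def2-TZVP as they stand, 4.6 kcal/mol once the median is added (62.6 kcal/mol): the latter is outside the allowance; for this one step adding the median widens the miss. This step is one of the 343 steps counted.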